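Problem. Take the fragmentation `[H]/N=[C:1](/[OH:9])[C:6](C)(C)[C:4](N)=O>>C[C:6](C)=[C:1]=N.N[C:4](=O)[OH:9]`, in which one molecule gives two. How high is the barrier above the reactant, and where between the two sides does the transition state stand? Give the answer in the following convention. The RGD1 data set gives the saddle point and the energies: electronic energies at B3LYP-D3/TZVP in the gas phase, each side as the set optimised it, each molecule on its own. Ours, on the set's geometries, are the bond orders (Wiberg, IAO basis) and the IAO charges, at B3LYP-D3(BJ)/def2-SVP. The set assigned the saddle point to this reaction with a trained classifier, and it reports no path followed from it at a DFT level.

Solution. Read the structures as drawn. In the reactant, C6 is a carbon with two methyl groups that holds both C1, the imidic acid carbon with its hydroxyl O9, and C4, the amide carbonyl carbon. In the products, O9 sits on C4, giving the carbamic acid, and C6 is joined to C1 alone. So C4-O9 forms, C6-C4 breaks and C1-O9 breaks. The hydroxyl group changes carbons while keeping its hydrogen. The reacting atoms C1, O9, C4 and C6 make a ring of four atoms at the saddle point.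

What does that ring look like? The optimised saddle point has lengths of 1.60 Å for C4-O9 and 1.75 Å for C6-C4 and 2.07 Å for C1-O9 at the transition state. How far has each bond changed there? In terms of bond order, C4-O9 has made 60% of its change in bond order, and C6-C4 has made 31% of its change in bond order. For the bond that releases the hydroxyl group, C1-O9 has made 76% of its change in bond order. Which of the two breaking bonds keeps the greater hold? By bond order, the bond order of C1-O9 at the transition state, 0.26, is smaller than that of C6-C4, 0.63. Where does this place the saddle point overall? Across the set, the three forming and breaking bonds have made 56% of their change in bond order on average at the transition state, and this is a central transition state.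

How high is the climb? The calculation finds a 78.7 kcal/mol barrier above the reactant. What does the fragmentation cost overall? The two sides differ by a reaction energy of 30.7 kcal/mol. For the way back there is a reverse barrier above the separate products that comes to 47.9 kcal/mol.

The answer: a barrier of 78.7 kcal/mol above the reactant at B3LYP-D3/TZVP; a central transition state.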